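Bonds to be made and broken, labels as in `CC(C)O[C:1]1=[CH:7][C@H:6]2O[C@@H:4]1[CH:8]=[CH:9]2>>CC(C)O[C:1]#[CH:7].o1[cH:6][cH:9][cH:8][cH:4]1`: C6-C7 and C4-C1 break, and no bond has to be made between atoms that start out unjoined. The step drawn here, read from left to right, is a retro-Diels-Alder loss of an alkyne from a 7-oxanorbornadiene to a furan.

Note to self, get the skeleton straight. The reactant is `CC(C)O[C:1]1=[CH:7][C@H:6]2O[C@@H:4]1[CH:8]=[CH:9]2`. Its six-membered carbocycle runs C1, C7, C6, C9, C8, C4, and a single oxygen links C4 and C6, giving two five-membered rings that both contain that oxygen. C4 and C6 are the bridgeheads. C4 is bonded to C1, C8, the oxygen and one hydrogen; C6 is bonded to C7, C9, the oxygen and one hydrogen. The drawn double bonds are C1-C7 and C9-C8.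

Substitution is what separates the two halves. C1 carries the isopropoxy group through its oxygen, and that group is the one substituent on the skeleton. C7, C8 and C9 each carry one hydrogen. So the two breaking bonds differ as drawn: C4-C1 ends on the carbon with the isopropoxy group, C6-C7 on a carbon with a hydrogen.

Two molecules come out. One is `CC(C)O[C:1]#[CH:7]`, where C1-C7 rises to a triple bond, with the isopropoxy group still on C1 and the hydrogen still on C7. The other is `o1[cH:6][cH:9][cH:8][cH:4]1`, a five-membered ring with one oxygen. In its Kekulé drawing, C6-C9 and C8-C4 rise to double bonds and C9-C8 drops to a single bond. C4 and C6 each now bear the ring oxygen, one ring carbon and their hydrogen.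

Both barriers are electronic energies in the gas phase, counted from the reactant at its lowest located minimum, on geometries from B3LYP-D3(BJ)/def2-SVP. From B3LYP-D3(BJ)/def2-SVP to ωB97M-V/def2-TZVP this step's barrier goes from 42.6 kcal/mol to 48.6 kcal/mol: by +6.0 kcal/mol. That move has a median of +5.4 kcal/mol in its class (153 steps computed alike) and runs from +3.9 kcal/mol to +7.1 kcal/mol in eight of ten: this step lies inside that span. What to allow for on a next step of this class computed alike: 1.7 kcal/mol around the barrier at B3LYP-D3(BJ)/def2-SVP with the class's median added, as in eight of ten or more of these steps. On this step itself 42.6 kcal/mol with the median added gives 48.0 kcal/mol, 0.6 kcal/mol from the 48.6 kcal/mol at ωB97M-V/def2-TZVP: within that allowance.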